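The bonds to be made and broken are named by the atom labels of the reaction as drawn: `COc1ccc([N:1]=[N+:7]=[N-:3])cc1.C[C:5]#[C:4]Br>>COc1ccc(-[n:1]2[n:7][n:3][c:4](Br)[c:5]2C)cc1`. The step drawn here, read from left to right, is a 1,3-dipolar cycloaddition of an azide to an alkyne. Two bonds form, N1-C5 and N3-C4, and no bond breaks in the drawn structures. Three further bonds, N1-N7, N7-N3 and C5-C4, stay between the same atoms and change their order as they become aromatic. The azide `COc1ccc([N:1]=[N+:7]=[N-:3])cc1` has a benzene ring that carries the azide chain through N1 and, in the para position, a methoxy group. The chain runs from N1 through N7 to N3; as drawn, N7 has a formal positive charge, the terminal N3 has a formal negative charge, and N1 has no formal charge. The alkyne `C[C:5]#[C:4]Br` has a triple bond between C4 and C5. C4 bears a bromine atom and C5 bears a methyl group, and neither carbon carries a hydrogen atom. Each end of the azide chain is joined to one alkyne carbon: N1, the end with the aryl group, to C5, the carbon with the methyl group; N3, the end with no substituent, to C4, the carbon with the bromine atom. The product `COc1ccc(-[n:1]2[n:7][n:3][c:4](Br)[c:5]2C)cc1` holds a new five-membered ring of three nitrogen atoms and two carbon atoms, closed by N1-C5 and N3-C4. N1-N7 and N7-N3, drawn double in the azide, and C5-C4, drawn triple in the alkyne, are all bonds of that ring. In it N1 bears the aryl group, C4 the bromine atom and C5 the methyl group. Both barriers are electronic energies in the gas phase, counted from the separated molecules, on geometries from B3LYP-D3(BJ)/def2-SVP. Between B3LYP-D3(BJ)/def2-SVP and B3LYP-D3(BJ)/def2-TZVP this step's barrier moves by +2.7 kcal/mol: from 15.8 kcal/mol to 18.5 kcal/mol. Its class, 131 steps computed alike, has a median of +3.6 kcal/mol for that change, with eight of ten from +3.0 kcal/mol to +4.9 kcal/mol: this step lies under the lower end of that span. Add the class's median to a barrier at B3LYP-D3(BJ)/def2-SVP: in eight of ten or more of these steps the sum lay within 1.3 kcal/mol of the barrier at B3LYP-D3(BJ)/def2-TZVP; on a next step of the class allow for as much. For this step too the sum came within the allowance: 19.4 kcal/mol, 0.9 kcal/mol from its barrier at B3LYP-D3(BJ)/def2-TZVP; the allowance is the longer of the span's two sides, so a step beyond the span's nearer end can still lie within the allowance; with nothing added the two barriers lie 2.7 kcal/mol apart; this step is itself among the 131 steps counted.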